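The forecaster thought at once of a ring closing in a single act when it saw these two molecules side by side. Let us put them on the board before we follow that thought. Partner A is `N#CC[N:8]=[N+:9]=[N-:7]`, which bears N7, N8 and N9, and partner B is `C[C:6]#[C:4]COC`, which bears C4 and C6. In partner A the three nitrogens run in a chain, with N9 in the middle; N8 carries the cyanomethyl group and N7 is the free end. In partner B the triple bond lies between C4 and C6; C4 carries the methoxymethyl group and C6 carries a methyl group. The product is `COC[c:4]1[c:6](C)[n:7][n:9][n:8]1CC#N`, a five-membered ring built from the three nitrogens and the two carbons. To get there, N8-C4 forms and N7-C6 forms, and nothing on the board has to break outright.

Now the forecaster's line of thought. The forecaster reasoned that both partners would have to bend out of their linear shapes while the new bonds were still weak. It reasoned that this bending should cost energy, and that the frontier orbitals would pair up only moderately well with an alkyne carrying two alkyl-type groups. The cyanomethyl group was thought to make the azide a somewhat better acceptor, which should take something off the barrier. From these considerations the forecaster concluded on its value for the barrier.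

On the geometry, the forecaster expected the two new bonds to be unequal. It mistook N7 for the more nucleophilic end, which in an azide is the substituted nitrogen, and thought that N7 should therefore sit closer to its carbon. N8 was expected to stay further from C4, since the forecaster pictured the two substituents on these atoms getting in each other's way. The forecaster judged that both distances should fall in the range it considered normal for cycloadditions. It concluded that the transition state would lie in the middle of the path.

So we turn to the optimised saddle point, and we begin with geometry. It is a proper saddle point with a single imaginary frequency of 393i cm-1. On the substituted side of the ring, the structure has an N8-C4 distance of 2.21 Å at the transition state. For that side, the forecast of 2.30 Å for N8-C4 is 0.09 Å longer than the calculated value and counts as a hit. On the other side, where the free nitrogen end meets the methyl-bearing carbon, we find an N7-C6 distance of 2.20 Å. The forecast of 2.16 Å for N7-C6 is 0.04 Å shorter than the calculated value and counts as a hit. For scale, the finished ring shows an N8-C4 distance of 1.37 Å at the product end of the path and an N7-C6 distance of 1.37 Å.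

Distances tell us where the atoms are; how much bonding there is between them is a separate question, and for it we need a convention: bond orders are Wiberg bond orders in the IAO basis and charges are IAO charges, at B3LYP-D3(BJ)/def2-SVP. With that settled, the new contacts carry an N8-C4 bond order of 0.25 at the transition state and an N7-C6 bond order of 0.29. The old multiple bonds are still there, with a C4-C6 bond order of 2.47 and an N9-N7 bond order of 2.14. Expressed as progress, the two forming bonds have made 21% of their change in bond order on average. Where on the path does that put the saddle point? The blind forecast that the transition state would be central does not hold: the saddle point is early.

We can also ask which way the electrons move between the two molecules. On the orbital side, the gap from the HOMO of partner B to the LUMO of partner A at B3LYP-D3(BJ)/def2-SVP, 5.4 eV, is smaller than the gap from the HOMO of partner A to the LUMO of partner B at B3LYP-D3(BJ)/def2-SVP, 8.7 eV. At the saddle point itself, partner A has taken up 0.05 e of charge at the transition state.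

What remains is the height of the climb, and before we write an energy on the board we fix what it means: what follows is electronic energy at ωB97M-V/def2-TZVP on geometries from B3LYP-D3(BJ)/def2-SVP in the gas phase wherever nothing else is named, with each barrier counted from the complex of the two partners. The overall change from one end of the path to the other is a reaction energy of -67.3 kcal/mol in electronic energy between the minima at the two ends of the path at ωB97M-V/def2-TZVP//B3LYP-D3(BJ)/def2-SVP in the gas phase. For the climb, the calculation gives a barrier in electronic energy above the complex of the two partners at ωB97M-V/def2-TZVP//B3LYP-D3(BJ)/def2-SVP in the gas phase that comes to 24.9 kcal/mol. Against that number, the blind forecast of 27.0 kcal/mol for the barrier in electronic energy above the complex of the two partners at ωB97M-V/def2-TZVP//B3LYP-D3(BJ)/def2-SVP in the gas phase lies 2.1 kcal/mol over the calculated value.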